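`C1CC1[N+:9](=[CH2:6])[O-:7].C[C:5]#[C:3]c1ccccc1F`

Trust nothing but the drawing, and begin with the ring in which the bonds change: the reacting atoms C6, N9, O7, C3 and C5 form a ring of five atoms. The reaction as drawn is `C1CC1[N+:9](=[CH2:6])[O-:7].C[C:5]#[C:3]c1ccccc1F>>C[C:5]1=[C:3](c2ccccc2F)[O:7][N:9](C2CC2)[CH2:6]1`. The step drawn here, read from left to right, is a 1,3-dipolar cycloaddition of a nitrone to an alkyne.

On the left stands `C1CC1[N+:9](=[CH2:6])[O-:7]`. Here N9 carries a three-membered carbon ring, holds C6 by a double bond and holds O7 by a single bond. Its partner is `C[C:5]#[C:3]c1ccccc1F`, in which a triple bond joins C5 and C3. C5 bears a methyl group, and C3 bears a fluorophenyl ring. On the right stands `C[C:5]1=[C:3](c2ccccc2F)[O:7][N:9](C2CC2)[CH2:6]1`. In this ring C3 holds O7 as well as the fluorophenyl ring, C5 holds C6 as well as the methyl group, and N9 links O7 to C6.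

Two bonds form, C6-C5 and O7-C3. C6-N9, drawn double on the left, stands single on the right. C5-C3, drawn triple on the left, stands double on the right. The drawing gives no height, no place and no sequence, and those are what have to be asked for.

For all that comes, here the level is B3LYP-D3(BJ)/def2-SVP in the gas phase, energies are told in electronic energy and a barrier is measured from the complex of the two partners, save where something else is named. By bond order is meant the Wiberg bond order in the IAO basis.

Take the two pairs of atoms, C6 with C5 and O7 with C3: how far apart are they, and at what energy? 3% of the way along the stretch of the path in which the bonds change, the electronic energy at B3LYP-D3(BJ)/def2-SVP in the gas phase lies 8.7 kcal/mol above the complex of the two partners; C6-C5 measures 2.63 Å (bond order 0.06), O7-C3 measures 2.56 Å (0.05).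

The path runs in one stage. Where, then, does the transition state lie? 37% of the stretch of the path in which the bonds change lies before the transition state. And how high does it stand? The calculation gives a barrier of 16.9 kcal/mol above the complex of the two partners, in electronic energy at B3LYP-D3(BJ)/def2-SVP in the gas phase. Beside it stands a barrier of 21.0 kcal/mol above the complex of the two partners, in electronic energy at ωB97M-V/def2-TZVP//B3LYP-D3(BJ)/def2-SVP in the gas phase.

How much of the change in C6-C5 and O7-C3 has taken place at that saddle point? At the transition state the two forming bonds stand, on average, at 32% of their change in bond order; under 40% counts as early and over 60% as late, so it is early; the per cent of the stretch measures something else, the place on the way.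

Do C6-C5 and O7-C3 change together, or one after the other? Along the path O7-C3 lags behind C6-C5. At which place on the stretch does each of the two reach the middle of its change? C6-C5 is half changed at 42% of the stretch of the path in which the bonds change, and O7-C3 is half changed at 65% of that stretch.

How long are C6-C5 and O7-C3 further on, and at what energy? 98% of the way along the stretch of the path in which the bonds change, the electronic energy at B3LYP-D3(BJ)/def2-SVP in the gas phase lies 21.7 kcal/mol below the complex of the two partners; C6-C5 measures 1.53 Å (bond order 0.97), O7-C3 measures 1.49 Å (0.92).

At 98% of that stretch the path is not yet at its end: the energy there lies 14.7 kcal/mol above the minimum at the product end of the path. The step as a whole carries a -36.4 kcal/mol reaction energy between the minima at the two ends of the path, in electronic energy at B3LYP-D3(BJ)/def2-SVP in the gas phase.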